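Faced with `FC(F)[CH2:8][OH:1].N#Cc1cccc([C:2](C(F)(F)F)=[O:6])c1>>FC(F)[CH:8]=[O:1].N#Cc1cccc([C@@H:2](C(F)(F)F)[OH:6])c1`, the forecaster thought that the two hydrogens must migrate in one cyclic event. As drawn, from left to right, this step is an uncatalysed transfer of two hydrogens from an alcohol to a carbonyl group. Partner A is `[OH:1][CH2:8]C(F)F`, which bears O1, H1, H8 and C8, and partner B is `N#Cc1cccc([C:2](=[O:6])C(F)(F)F)c1`, which bears C2 and O6.

In the drawing, two bonds break, H8-C8 and O1-H1, and two form, H8-C2 and H1-O6. C8-O1 rises to a double bond and C2-O6 drops to a single bond. H8 leaves C8 for C2, and H1 leaves O1 for O6. C8 carries a difluoromethyl group. C2 carries a trifluoromethyl group and an aryl ring with a cyano group.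

How high should the climb be? The forecaster reasoned that a cyclic transfer with no catalyst would be costly. The forecaster judged that the trifluoromethyl group and the cyano-substituted ring should make C2 an unusually eager hydride acceptor. The forecaster reasoned that the difluoromethyl group should make H8 a reluctant hydride. The forecaster concluded that the two effects would partly cancel. A barrier below that of an unactivated alcohol and ketone should then result.

Where on the path should the saddle point lie? With an eager acceptor and a reluctant donor, the transition state should be roughly symmetric in the hydride transfer. The forecaster pictured H8 about equidistant between C8 and C2. It reasoned that a strongly electrophilic C2 would let bonding start while H8 was still close to C8. The forecaster concluded that the forming bond H8-C2 would be a little longer than the breaking bond H8-C8. The position should be central.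

What does the saddle point look like around H8? The calculation locates it with a single imaginary frequency of 1436i cm-1. The path has a single stage. On the forming side the optimised structure has an H8-C2 distance of 1.35 Å at the transition state. The forecast of 1.40 Å for H8-C2 was 0.05 Å too long, which counts as a hit. The path ends on this side with an H8-C2 distance of 1.10 Å at the product end of the path.

On the breaking side the path opens with an H8-C8 distance of 1.11 Å at the reactant end of the path. Next comes an H8-C8 distance of 1.33 Å at the transition state. The forecast of 1.30 Å for H8-C8 was 0.03 Å too short, which counts as a hit.

What of H1, the hydrogen passing from O1 to O6? The oxygen that gives it up starts with an O1-H1 distance of 0.97 Å at the reactant end of the path, and next comes an O1-H1 distance of 1.22 Å at the transition state. The oxygen that takes it up has an H1-O6 distance of 1.16 Å, and the path closes with an H1-O6 distance of 0.97 Å at the product end of the path. Of the stretching of the four forming and breaking bonds in the imaginary mode, O1-H1 makes up 32%, and of the stretching of the four forming and breaking bonds in the imaginary mode, H1-O6 makes up 29%.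

How far have the bonds come at the saddle point? By bond order is meant the Wiberg bond order in the IAO basis, by charge the IAO charge, at B3LYP-D3(BJ)/def2-SVP. The bond order of H8-C2 at the transition state, 0.44, and that of H1-O6, 0.47, are about the same. The bond order of H8-C8 at the transition state, 0.46, is larger than that of O1-H1, 0.40. The two carbon-oxygen bonds carry a bond order of 1.35 for C8-O1 at the transition state and a bond order of 1.29 for C2-O6. H8-C2 has made 48% of its change in bond order, and H8-C8 has made 50% of its change in bond order. The four forming and breaking bonds have made 52% of their change in bond order on average. The blind forecast that the transition state would be central holds: the saddle point is central.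

Which way does charge move between the partners? The gap from the HOMO of partner B to the LUMO of partner A at B3LYP-D3(BJ)/def2-SVP, 9.5 eV, is larger than the gap from the HOMO of partner A to the LUMO of partner B at B3LYP-D3(BJ)/def2-SVP, 4.9 eV. Partner A has given up 0.21 e of charge at the transition state, and partner B has taken up 0.21 e of charge at the transition state. On C2 the path opens with a charge of 0.34 e on C2 at the reactant end of the path, and next comes a charge of 0.21 e on C2 at the transition state.

What remains is the height of the climb. Unless something else is named, an energy here is an enthalpy at ωB97M-V/def2-TZVP on geometries from B3LYP-D3(BJ)/def2-SVP in the gas phase and a barrier is counted from the separated molecules. Bending the partners into shape has its price: The electronic distortion energy of partner B at B3LYP-D3(BJ)/def2-SVP in the gas phase, 15.5 kcal/mol, is smaller than that of partner A, 53.4 kcal/mol. Distortion and attraction meet in one balance: the 53.4 kcal/mol of electronic energy to distort partner A, the 15.5 kcal/mol of electronic energy to distort partner B and the electronic interaction energy of -47.3 kcal/mol between them add up to the barrier of 21.6 kcal/mol in electronic energy above the separated molecules at B3LYP-D3(BJ)/def2-SVP in the gas phase. Across the whole step stands a reaction energy of 2.7 kcal/mol in enthalpy between the separate, relaxed molecules of the two sides at ωB97M-V/def2-TZVP//B3LYP-D3(BJ)/def2-SVP in the gas phase. The height itself comes from several methods. On the geometries optimised at B3LYP-D3(BJ)/def2-SVP, the saddle point's and those of the minima on both sides, the barrier in enthalpy above the separated molecules in the gas phase comes to 17.5 kcal/mol at B3LYP-D3(BJ)/def2-SVP, 27.9 kcal/mol at B3LYP/6-31G(d), 27.3 kcal/mol at M06-2X/6-311+G(d,p), 15.5 kcal/mol at PBE0-D3(BJ)/def2-SVP and 28.0 kcal/mol at ωB97M-V/def2-TZVP. The blind forecast of 33.0 kcal/mol for the barrier in enthalpy above the separated molecules at ωB97M-V/def2-TZVP//B3LYP-D3(BJ)/def2-SVP in the gas phase was 5.0 kcal/mol too high.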